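I take the step as drawn: `O=C(c1sccc1)c1c2n(nc1)c(-c1ccc(c([c:2]1)N(C[CH:4]=[CH2:8])C(CC(C)C)=O)OC)ccn2>>c1c(OC)c2[c:2]([CH2:8][CH:4]CN2C(CC(C)C)=O)c(-c2ccnc3n2ncc3C(=O)c2sccc2)c1`. I begin with the bonds. C8-C2 forms. C8-C4 drops to a single bond. No bond breaks in the drawing.

Now the neighbours. C2 is the radical carbon of the aryl ring. One ring neighbour of C2 carries the nitrogen. The other ring neighbour carries the fused heteroaryl group. That nitrogen bears the allyl group and an acyl group. A methoxy group stands on the ring carbon next to the one with the nitrogen. C8 is the terminal methylene carbon of the allyl group, and C4 is its inner carbon. In the product, C4 is the radical carbon.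

The change drawn is an attack of an aryl radical on an allyl group that closes a six-membered ring.

I commit to two questions on geometry. How close are C8 and C2 at the saddle? How long is C8-C4 in that structure?

The saddle point has C8-C2 at 2.33 Å in the transition state, with C8-C4 of length 1.35 Å at the saddle. I set the two neighbouring structures beside it. The reactant has a C8-C4 distance of 1.32 Å at the reactant end. The product shows C8-C4 of length 1.49 Å at the path's end and C8-C2 measuring 1.51 Å at the product end of the path.

Now I turn to the energy. How large is the barrier, and where does the step finish? For this step, gas-phase free energy (low modes treated after Grimme, 1 atm and 298 K) is meant, counted from the starting minimum. Behind both geometries and energies stands the neural network potential OrbMol v2. The climb comes out as a 5.2 kcal/mol barrier. For the whole step I get a reaction energy of -35.2 kcal/mol, from start to end of the path. The path was traced from one starting conformer. The potential was fitted to ωB97M-V/def2-TZVPD.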